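The question is how high the barrier of `Fc1ccc(cc1)/[N:8]=[CH:4]/c1ccc2c(n1)C(=O)C(N)=CC2=O.[CH:2](=[CH:9]\[N:11]1CCC[C@H]1[C:1](=O)[OH:6])/C>>NC1C(=O)c2nc([C@H:4]([C@H:2](/[CH:9]=[N+:11]3/CCC[C@H]3[C:1](=O)[O-:6])C)[NH:8]c3ccc(F)cc3)ccc2C(C=1)=O` is and how long C4-C2 and N8-H6 are at the transition state.

At first sight the forecaster thought that the ring on C4 would be strongly electron-poor. It reasoned that the pyridine nitrogen and the two carbonyl groups should pull density away and make C4 quite electrophilic. The forecaster judged that the para-fluorophenyl group on N8 would change little. It reasoned that the gas phase would offer nothing to stabilise a developing iminium and carboxylate. The forecaster pictured a proton transfer that would activate the imine and neutralise the charge on nitrogen. It concluded that the proton should have moved substantially at the transition state. The forecaster expected H6 to sit closer to N8 than to O6. It reasoned that the product should lie fairly high in energy, and it judged that the saddle point should come late. The forecaster expected a clearly stretched C4-C2 in the transition state. For the barrier, the forecaster argued that the electrophilic imine should offset much of the intrinsic electronic cost. It expected the main cost in free energy to come from bringing two sizeable molecules together in a tight ring at standard pressure. The forecaster reasoned that a small electronic barrier should be added on top of that cost.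

As drawn, the reactants carry H6 on O6 of the carboxylic acid group and have a double bond between C4 and N8. In the product, C4-C2 and N8-H6 are new bonds, H6-O6 is lost, and the ring nitrogen N11 bears a positive charge beside a carboxylate. What happens here is an addition of a proline enamine to an imine.

The origin of the geometries and energies is OrbMol v2 (a neural network potential). Throughout, the scale is gas-phase free energy (298 K and 1 atm, low modes treated after Grimme), from the separated molecules. The energy balance of the step is a reaction energy of 0.9 kcal/mol between the isolated, relaxed molecules of the two sides. At this level and on this scale, the product lies lower than the forecaster expected. The calculation shows a barrier that comes to 19.5 kcal/mol. The blind forecast of 17.0 kcal/mol for the barrier lies 2.5 kcal/mol under the calculated value. The barrier comes from a single initial conformer.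

Now the bonding. GFN2-xTB gave the Wiberg bond orders. On the enamine side, the computed structure has a bond order of 1.51 for C9-C2 at the transition state and a bond order of 1.32 for N11-C9. The imine unit shows a bond order of 1.49 for C4-N8, and the carboxylic acid group shows a bond order of 1.31 for O6-C1. The three bonds that form or break come with a bond order of 0.26 for C4-C2, a bond order of 0.47 for N8-H6 and a bond order of 0.39 for H6-O6. By these bond orders, the saddle point comes earlier than the forecaster expected.

The lengths answer the second part of the question. The new carbon-carbon bond shows C4-C2 at 1.58 Å in the path's last minimum against a C4-C2 distance of 2.27 Å at the saddle. The forecast of 2.05 Å for C4-C2 is 0.22 Å shorter than the calculated value. On the oxygen side, H6 shows H6-O6 at 0.98 Å at the path's reactant end against an H6-O6 distance of 1.24 Å at the transition state. On the nitrogen side, the optimised structures give N8-H6 measuring 1.02 Å at the product end against an N8-H6 distance of 1.23 Å in the transition state. The guess of 1.15 Å for N8-H6 is 0.08 Å shorter than the calculated value. The potential mimics ωB97M-V with def2-TZVPD. A fit to DFT on related steps lowered the energy of the saddle point by three tenths of a kcal/mol.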